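The bonds to be made and broken carry atom labels in the reaction as drawn: `C[N:6]([C:9](c1ccco1)=[O:4])[Si:5](C)(C)C>>C/[N:6]=[C:9](\c1ccco1)[O:4][Si:5](C)(C)C`. The step drawn here, read from left to right, is a 1,3-shift of a silyl group from nitrogen to oxygen. Si5-O4 is the new bond on the product side, and Si5-N6 is the bond that is gone. On the left stands an amide, with C9 as its carbonyl carbon, double-bonded to O4 and single-bonded to N6. N6 has three partners: C9, a methyl group and Si5, and it carries no hydrogen. On the right stands a silyl imidate, in which N6-C9 rises to a double bond and C9-O4 drops to a single bond. N6 there has two partners, C9 and its methyl group, while O4, a terminal oxygen on the left, links C9 to Si5 on the right. Si5 carries three methyl groups, and its fourth bond is the one that changes partner. The third partner of C9 is a five-membered furan ring, joined through the ring carbon next to the ring oxygen. Neither molecule carries a formal charge. The geometries come from B3LYP-D3(BJ)/def2-SVP and stay the same at both levels; electronic energies in the gas phase are used throughout; by reaction energy is meant the difference between the reactant and the product, each at its lowest located minimum. From B3LYP-D3(BJ)/def2-SVP to ωB97M-V/def2-TZVP this step's reaction energy goes from 2.9 kcal/mol to 1.2 kcal/mol; the shift is -1.7 kcal/mol. Among the 198 steps counted for this class, the shift has a median of -1.7 kcal/mol, eight of ten from -2.9 kcal/mol to -1.3 kcal/mol; among those counted, this step lies inside that span. For a further step of this class, the class's rule gives that step's reaction energy at ωB97M-V/def2-TZVP as the one at B3LYP-D3(BJ)/def2-SVP less 1.7 kcal/mol, give or take 1.2 kcal/mol, that span's farthest reach from its median; that margin is on the change of level alone. Worked on this step, 2.9 kcal/mol less 1.7 kcal/mol makes 1.2 kcal/mol: the value at ωB97M-V/def2-TZVP, to the tenth.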